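What the forecaster could see were the structures, the bonds that change, the level, the medium and the question; what it could not see was any number of the calculation. The step is drawn as `COC(=O)c1cccc([C:1]#[N+:4][S-:5])c1.CO[CH:3]=[CH2:2]>>COC(=O)c1cccc([C:1]2=[N:4][S:5][CH2:2][C@@H:3]2OC)c1`. As drawn, from left to right, this step is a 1,3-dipolar cycloaddition of a nitrile sulfide to an alkene. Partner A is `COC(=O)c1cccc([C:1]#[N+:4][S-:5])c1`, which bears C1, N4 and S5, and partner B is `[CH2:2]=[CH:3]OC`, which bears C2 and C3.

In partner A the aryl ring carries an ester group and C1, which is joined by a triple bond to N4, and N4 is joined to S5. N4 bears a formal positive charge and S5 a formal negative one. In partner B a methoxy group stands on C3, and C2 is a methylene end. Two bonds form: C1-C3 and S5-C2. The product contains a five-membered ring. C3-C2 drops to a single bond, and C1-N4 is drawn triple on one side and double on the other. The product keeps the methoxy group on C3 and the aryl ring on C1.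

The forecaster reasoned that the methoxy group should make the alkene electron rich. It reasoned that the ester group should make the aryl ring electron poor. The forecaster judged the dipole reactive and the alkene a willing partner. The ester group should lower the barrier further. The forecaster inferred a barrier above the complex of the two partners from these points. The forecaster reasoned that a finished sulfur-carbon bond is long and that the forming S5-C2 should stand at a distance to match. It reasoned that C1-C3 ends up much shorter and that it should still be quite stretched at the saddle point. The forecaster pictured both bonds still long there. It also expected an exothermic ring closure, and it judged that the transition state should be early.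

In the calculation, the path has a single stage, and its saddle point has a single imaginary frequency of 404i cm-1. Take the new carbon-carbon bond at that saddle point. The optimised structure has C1-C3 at 2.19 Å at the transition state. The forecast of 2.45 Å for C1-C3 was 0.26 Å too long. Next comes C1-C3 at 1.54 Å at the product end of the path. For the sulfur-carbon bond, the saddle point has S5-C2 at 2.66 Å at the transition state. The forecast of 2.40 Å for S5-C2 was 0.26 Å too short. Beside it stands S5-C2 at 1.84 Å at the product end of the path. Within the imaginary mode itself, of the stretching of the two forming bonds in the imaginary mode, C1-C3 makes up 71%.

Energy comes next. Energies are given in electronic energy at PBE0-D3(BJ)/def2-TZVP//B3LYP-D3(BJ)/def2-SVP in the gas phase, unless something else is named, and a barrier is counted from the complex of the two partners. The closing of the ring comes with a reaction energy of -41.2 kcal/mol in electronic energy between the minima at the two ends of the path at PBE0-D3(BJ)/def2-TZVP//B3LYP-D3(BJ)/def2-SVP in the gas phase. The cost of reaching the saddle point can be split by partner. The electronic distortion energy of partner A at B3LYP-D3(BJ)/def2-SVP in the gas phase, 19.6 kcal/mol, is larger than that of partner B, 7.7 kcal/mol. Against this stands an electronic interaction energy of -19.5 kcal/mol between the two distorted partners at the transition state at B3LYP-D3(BJ)/def2-SVP in the gas phase. The frontier orbitals place the HOMO of partner B at -6.3 eV at B3LYP-D3(BJ)/def2-SVP and the LUMO of partner A at -2.2 eV at B3LYP-D3(BJ)/def2-SVP. Across the two possible pairings, the gap from the HOMO of partner B to the LUMO of partner A at B3LYP-D3(BJ)/def2-SVP, 4.1 eV, is smaller than the gap from the HOMO of partner A to the LUMO of partner B at B3LYP-D3(BJ)/def2-SVP, 6.7 eV.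

How high is the barrier? On the geometries optimised at B3LYP-D3(BJ)/def2-SVP, the saddle point's and those of the minima on both sides, the barrier in electronic energy above the complex of the two partners in the gas phase comes to 16.5 kcal/mol at B3LYP-D3(BJ)/def2-SVP, 19.5 kcal/mol at M06-2X/6-311+G(d,p), 15.0 kcal/mol at PBE0-D3(BJ)/def2-SVP, 19.4 kcal/mol at ωB97M-V/def2-TZVP and 15.5 kcal/mol at PBE0-D3(BJ)/def2-TZVP. The blind forecast of 13.0 kcal/mol for the barrier in electronic energy above the complex of the two partners at PBE0-D3(BJ)/def2-TZVP//B3LYP-D3(BJ)/def2-SVP in the gas phase was 2.5 kcal/mol too low.

A continuum around the reacting pair enters next. Going from the gas phase to the SMD (solvation model based on density) continuum model of toluene at B3LYP-D3(BJ)/def2-SVP, in electronic energy, raises the barrier, counted from the separated molecules, by 2.4 kcal/mol. Going from the gas phase to the SMD (solvation model based on density) continuum model of acetonitrile at B3LYP-D3(BJ)/def2-SVP, in electronic energy, raises the barrier, counted from the separated molecules, by 3.5 kcal/mol.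

There remains the extent of bond change at the saddle point. By bond order is meant the Wiberg bond order in the IAO basis, at B3LYP-D3(BJ)/def2-SVP. The two forming bonds show a C1-C3 bond order of 0.32 at the transition state and an S5-C2 bond order of 0.30. For the multiple bonds of the two partners, the calculation has a C1-N4 bond order of 2.07 and a C3-C2 bond order of 1.55. Measured against the whole path, C1-C3 has made 34% of its change in bond order. Likewise, S5-C2 has made 30% of its change in bond order. On average the two forming bonds stand at 32% of their change in bond order. The blind forecast that the transition state would be early holds: the saddle point is early.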